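A: Three bonds are made or broken in `CC[CH2:1][C:8](=[O:9])[N-:5][N+:3](C)(C)C>>CC[CH2:1][N:5]=[C:8]=[O:9].C[N:3](C)C`: C1-N5 forms, C1-C8 breaks and N5-N3 breaks.

B: What do the structures show around those bonds?

A: C1 is the methylene end of a propyl chain and starts on the acyl carbon C8. N5 carries the negative charge and N3 the positive one, and both products are drawn neutral. C8-N5 rises to a double bond.

B: Then C1 passes from C8 to N5 while N3 departs with its three methyl groups. What do we call that?

A: The step drawn here, read from left to right, is a Curtius-type rearrangement of an N-acyl aminimide, the carbon group passing from the acyl carbon to nitrogen as the tertiary amine leaves.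

B: How high is the saddle point on this path? And which number deserves the name of barrier?

A: We need a convention to begin with: energies are given in electronic energy at ωB97M-V/def2-TZVP//B3LYP-D3(BJ)/def2-SVP in the gas phase, unless something else is named, and a barrier is counted from the reactant at its lowest located minimum. On that footing, the calculation finds a barrier of 37.1 kcal/mol in electronic energy above the reactant at its lowest located minimum at ωB97M-V/def2-TZVP//B3LYP-D3(BJ)/def2-SVP in the gas phase.

B: That is the bare electronic energy. What happens once zero-point energy enters?

A: The saddle point then stands at a barrier of 33.1 kcal/mol in electronic energy with zero-point energy above the reactant at its lowest located minimum at ωB97M-V/def2-TZVP//B3LYP-D3(BJ)/def2-SVP in the gas phase.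

B: And the enthalpy of activation?

A: The enthalpy of activation is the enthalpy of the transition state minus that of the reactant, each made up of electronic energy, zero-point energy and thermal terms. For this step, the calculation has a barrier of 34.2 kcal/mol in enthalpy above the reactant at its lowest located minimum at ωB97M-V/def2-TZVP//B3LYP-D3(BJ)/def2-SVP in the gas phase.

B: Now the free energy.

A: The harmonic treatment brings a barrier of 31.3 kcal/mol in free energy (harmonic, 1 atm) above the reactant at its lowest located minimum at ωB97M-V/def2-TZVP//B3LYP-D3(BJ)/def2-SVP in the gas phase.

B: What if the low modes get separate treatment?

A: The calculation then has a barrier of 31.7 kcal/mol in free energy (low modes after Grimme, 1 atm) above the reactant at its lowest located minimum at ωB97M-V/def2-TZVP//B3LYP-D3(BJ)/def2-SVP in the gas phase. Beside it stands the shift on the geometry level: going from electronic energy to free energy (low modes after Grimme, 1 atm) at B3LYP-D3(BJ)/def2-SVP in the gas phase lowers the barrier, counted from the reactant at its lowest located minimum, by 5.4 kcal/mol.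

B: Does the standard state touch either figure?

A: Under the other standard state, the harmonic route has a barrier of 31.3 kcal/mol in free energy (harmonic, 1 M) above the reactant at its lowest located minimum at ωB97M-V/def2-TZVP//B3LYP-D3(BJ)/def2-SVP in the gas phase. The Grimme route has a barrier of 31.7 kcal/mol in free energy (low modes after Grimme, 1 M) above the reactant at its lowest located minimum at ωB97M-V/def2-TZVP//B3LYP-D3(BJ)/def2-SVP in the gas phase.

B: From where else can the count start?

A: It can start at the end of the path itself, and the calculation then has a barrier of 36.5 kcal/mol in electronic energy above the minimum at the reactant end of the path at ωB97M-V/def2-TZVP//B3LYP-D3(BJ)/def2-SVP in the gas phase.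

B: Where does the step lead?

A: The step has a reaction energy in electronic energy between the minima at the two ends of the path at ωB97M-V/def2-TZVP//B3LYP-D3(BJ)/def2-SVP in the gas phase that comes to -22.5 kcal/mol. It also has a reaction energy in electronic energy between the minima at the two ends of the path at B3LYP-D3(BJ)/def2-SVP in the gas phase that comes to -27.4 kcal/mol.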